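`CC[C:9]#[N+:6][O-:4].CO[C:8]1=[CH:3]CCC1=O`

Both reactions start from the same nitrile oxide, `CC[C:9]#[N+:6][O-:4]`, and from the same ring skeleton: a five-membered ring ketone with a carbon-carbon double bond between C3 and C8, with C8 right beside the carbonyl carbon. The bonds to be made are shared as well: C9-C3 forms, O4-C8 forms, and a new five-membered ring closes through C9, N6, O4, C8 and C3, fused to the old ring at C3 and C8. Only one thing differs on the drawing. `CO[C:8]1=[CH:3]CCC1=O` carries a methoxy group on C8, and `C[C:8]1=[CH:3]CCC1=O` carries a methyl group there. That group stands directly on an atom that gains a bond in this step, the carbon end of O4-C8.

A synthetic chemist looking at this pair has three things to ask. What does swapping the group do to the barrier? What does it do to the two new bonds, the one on its own carbon and the one on the neighbouring carbon? And where does each reaction end up?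

Start with the barrier. Energies are given in electronic energy at ωB97M-V/def2-TZVP//B3LYP-D3(BJ)/def2-SVP in the gas phase, unless something else is named, and a barrier is counted from the separated molecules. In the calculation, from the methyl member to the methoxy member the barrier in electronic energy above the separated molecules at ωB97M-V/def2-TZVP//B3LYP-D3(BJ)/def2-SVP in the gas phase goes down by 2.3 kcal/mol, from 14.2 kcal/mol to 11.9 kcal/mol.

Next, a look at the two transition states themselves. By bond order is meant the Wiberg bond order in the IAO basis, at B3LYP-D3(BJ)/def2-SVP. On where each one stands along the path, the transition state is early in both members.

The group sits on C8. The bond to look at next is O4-C8, the one that closes onto that carbon. How far has it come in each member? The share of its change in bond order that O4-C8 has made at the transition state of the methoxy member, 13%, is smaller than that at the transition state of the methyl member, 19%.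

What about the other new bond, C9-C3, one carbon away from the group, and the mean over both new bonds? The two members are about the same in the mean share of their change in bond order that the two forming bonds have made and the share of its change in bond order that C9-C3 has made, all at the transition state.

Inside the methoxy member, which of the two new bonds has come further? At the transition state of the methoxy member, C9-C3 is further along than O4-C8.

How evenly do the two new bonds grow across the pair? The synchronicity at the transition state of the methoxy member, 0.57, is smaller than that at the transition state of the methyl member, 0.72.

The last question is the end of the road, the fused product with its ring closed. Set side by side, the reaction energy in electronic energy between the separate, relaxed molecules of the two sides at ωB97M-V/def2-TZVP//B3LYP-D3(BJ)/def2-SVP in the gas phase for the methyl member, -42.9 kcal/mol, is higher than that for the methoxy member, -46.1 kcal/mol.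

The optimised structures come from a second method, and it has its own pair of barriers: the barrier in electronic energy above the separated molecules at B3LYP-D3(BJ)/def2-SVP in the gas phase for the methoxy member, 4.7 kcal/mol, is lower than that for the methyl member, 8.7 kcal/mol.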